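`CO[C:2](=O)[C@@:9]1(C)[CH:1]=[CH:6][C:5](C2CCC2)=[CH:4]1>>CO[C:2](=O)[C@@H:1]1[C:9](C)=[CH:4][C:5](C2CCC2)=[CH:6]1`

`CO[C:2](=O)[C@@:9]1(C)[CH:1]=[CH:6][C:5](c2cc(F)cc(F)c2)=[CH:4]1>>CO[C:2](=O)[C@@H:1]1[C:9](C)=[CH:4][C:5](c2cc(F)cc(F)c2)=[CH:6]1`

Each of the two reactions drawn here, read from left to right, is a [1,5]-sigmatropic shift of an acyl group around a cyclopentadiene ring.

The single change between the two structures is the group on C5: a cyclobutyl ring in the cyclobutyl member, a 3,5-difluorophenyl ring in the 3,5-difluorophenyl member. Each reactant is a cyclopentadiene, a five-membered carbon ring of C9, C1, C6, C5 and C4, with ring double bonds at C1-C6 and C5-C4. C9 is the one saturated ring atom; it carries a methyl group and the methyl ester group, whose carbonyl carbon is C2. In both reactions the C2-C9 bond breaks and the C2-C1 bond forms, so the ester group passes from C9 to its ring neighbour C1, while the methyl group remains on C9. In the ring, C9-C4 rises to a double bond and C6-C5 rises to a double bond; C1-C6 drops to a single bond and C5-C4 drops to a single bond. The varied group sits further off from the atoms that exchange the ester group: C5 is joined to C4 and C6, which are the ring neighbours of C9 and C1, and this places C5 two bonds from each of them. Each product is again a cyclopentadiene. Its saturated ring atom is C1, which bears a hydrogen and the ester group; C9 is a doubly bonded ring atom with the methyl group; and the group on C5 is the one the reactant carried.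

The zero of both barriers is the reactant at its lowest located minimum; the numbers compared are barriers at B3LYP-D3(BJ)/def2-SVP in the gas phase; no structure is optimised anew for the other kind of energy: geometries and harmonic frequencies are those of B3LYP-D3(BJ)/def2-SVP; at 1.0 kcal/mol or less a gap counts as too close to call; a free energy here means 298.15 K and an ideal gas at 1 atm for every molecule.

In electronic energy one finds a barrier of 28.3 kcal/mol for the cyclobutyl member and of 28.2 kcal/mol for the 3,5-difluorophenyl member; the gap, 0.1 kcal/mol, is too close to call.

In free energy the calculation gives 27.0 kcal/mol for the cyclobutyl member and 28.9 kcal/mol for the 3,5-difluorophenyl member: the two lie 1.9 kcal/mol apart, and the cyclobutyl member has the lower barrier.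

Going from electronic energy to free energy, the barrier of the cyclobutyl member moves by -1.3 kcal/mol, that of the 3,5-difluorophenyl member by +0.7 kcal/mol: the gap (the 3,5-difluorophenyl member's barrier less the cyclobutyl member's) goes from -0.1 kcal/mol to +1.9 kcal/mol and so moves by 2.0 kcal/mol.

Among 155 counted pairs that 129 reactions of the class form, the sizes of the moves have these medians: 0.6 kcal/mol for a barrier, 0.5 kcal/mol for a gap; for eight of ten gaps the move is 1.0 kcal/mol or less; taken over the 65 pairs whose gap is called in electronic energy: the same order in free energy in 55, the other order in none, too close to call in 10; this pair is one of those counted.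

As for a further pair of this class, carry the gap over from electronic energy to free energy unchanged and allow 1.0 kcal/mol, which covers eight cases of ten; against a gap's 0.5 kcal/mol, a barrier's own median move is 0.6 kcal/mol: more, but not twice as much; these numbers leave aside how near the harmonic treatment comes to the truth.

The gap of this pair moves by 2.0 kcal/mol, which lies beyond the 1.0 kcal/mol that covers eight cases of ten; the order of the two is too close to call in electronic energy and called in free energy, with the cyclobutyl member the lower.

How often such an estimate holds was counted on some computed cases of the class; for further cases it may hold less often.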